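In the five-membered ring of `Cl[C:3]1=[CH:4]C[CH:8]=[CH:5]1` a chlorine atom sits on C3, directly next to C4, and C8, the other end of the diene, carries hydrogen, as does its neighbour C5. A ring methylene stands between C4 and C8. The partner `COC(=O)[C:1](SC)=[CH2:6]` has a methoxycarbonyl group and a methylsulfanyl group, both on C1, and C6 is a methylene end. The step as drawn joins the two: `Cl[C:3]1=[CH:4]C[CH:8]=[CH:5]1.COC(=O)[C:1](SC)=[CH2:6]>>COC(=O)[C@:1]1(SC)[C@@H:8]2C[C@@H:4]([C:3](Cl)=[CH:5]2)[CH2:6]1`. As drawn, from left to right, this step is a Diels-Alder reaction.

C4 meets C6 and C8 meets C1, so the two new bonds link the chlorine-bearing side of the diene to the methylene end, and its hydrogen-bearing side to the carbon with both groups. C6-C1 drops to a single bond, C4-C3 drops to a single bond, C5-C8 drops to a single bond, and C3-C5 rises to a double bond. The chlorine stays on C3, now a carbon of that double bond. In the saddle point between these ends the reacting atoms form a ring of six atoms, and the arrangement is exo with the methoxycarbonyl group as reference, s-cis at its carbonyl.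

How high is the barrier of that saddle point? From which starting point is it counted, and how far does the figure move with the level of theory and with the solvent?

What follows is electronic energy at ωB97M-V/def2-TZVP on geometries from B3LYP-D3(BJ)/def2-SVP in the gas phase, with each barrier counted from the separated molecules, wherever nothing else is named. The calculation gives a 14.0 kcal/mol barrier in electronic energy above the separated molecules at ωB97M-V/def2-TZVP//B3LYP-D3(BJ)/def2-SVP in the gas phase. The reactant end of the path is a minimum of its own, the complex of the two partners, and that minimum offers a second starting point. From there the same saddle point carries a 21.0 kcal/mol barrier in electronic energy above the complex of the two partners at ωB97M-V/def2-TZVP//B3LYP-D3(BJ)/def2-SVP in the gas phase. How far apart do the two zeros lie at the level of the geometries? Counted from the complex of the two partners the barrier in electronic energy at B3LYP-D3(BJ)/def2-SVP in the gas phase is 10.7 kcal/mol higher than counted from the separated molecules. The depth of the complex is no sharp number here: in a double-zeta basis close partners borrow each other's basis functions, and that lowers both the complex and the transition state by a few kcal/mol against the separated molecules.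

Next the structures stay as they are and only the level of theory changes. One set of structures, the saddle point and the minima on both sides as optimised at B3LYP-D3(BJ)/def2-SVP, gives a barrier in electronic energy above the separated molecules in the gas phase of 4.4 kcal/mol at B3LYP-D3(BJ)/def2-SVP, 5.6 kcal/mol at B3LYP-D3(BJ)/6-31G(d), 7.1 kcal/mol at PBE0-D3(BJ)/def2-TZVP, 9.9 kcal/mol at ωB97X-D/def2-SVP and 14.0 kcal/mol at ωB97M-V/def2-TZVP. Set against the geometries' own level, from B3LYP-D3(BJ)/def2-SVP to B3LYP-D3(BJ)/6-31G(d)//B3LYP-D3(BJ)/def2-SVP the barrier, counted from the separated molecules, rises by 1.2 kcal/mol; both barriers are in electronic energy in the gas phase. In the same comparison, from B3LYP-D3(BJ)/def2-SVP to PBE0-D3(BJ)/def2-TZVP//B3LYP-D3(BJ)/def2-SVP the barrier, counted from the separated molecules, rises by 2.7 kcal/mol; both barriers are in electronic energy in the gas phase. Likewise, from B3LYP-D3(BJ)/def2-SVP to ωB97X-D/def2-SVP//B3LYP-D3(BJ)/def2-SVP the barrier, counted from the separated molecules, rises by 5.5 kcal/mol; both barriers are in electronic energy in the gas phase.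

Last comes the solvent, with two continuum models for each of two solvents. For the first solvent, the barrier, counted from the separated molecules, rises by 1.2 kcal/mol on the way from the gas phase into a conductor-like polarizable continuum model of acetonitrile, at B3LYP-D3(BJ)/def2-SVP, in electronic energy, and the barrier, counted from the separated molecules, rises by 1.8 kcal/mol on the way from the gas phase into the SMD (solvation model based on density) continuum model of acetonitrile, at B3LYP-D3(BJ)/def2-SVP, in electronic energy. For the second solvent, the barrier, counted from the separated molecules, moves by 0.7 kcal/mol on the way from the gas phase into a conductor-like polarizable continuum model of toluene, at B3LYP-D3(BJ)/def2-SVP, in electronic energy: the two values count as about the same. In its second model, the barrier, counted from the separated molecules, rises by 1.6 kcal/mol on the way from the gas phase into the SMD (solvation model based on density) continuum model of toluene, at B3LYP-D3(BJ)/def2-SVP, in electronic energy.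

Where does the step lead in energy? The step has a reaction energy that comes to -15.1 kcal/mol in electronic energy between the minima at the two ends of the path at B3LYP-D3(BJ)/def2-SVP in the gas phase. The same step has a reaction energy that comes to -20.5 kcal/mol in electronic energy between the minima at the two ends of the path at ωB97M-V/def2-TZVP//B3LYP-D3(BJ)/def2-SVP in the gas phase.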